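For the step `c1ccc([N+:3](=[CH2:7])[O-:4])cc1.C/[CH:5]=[CH:9]\[N+](=O)[O-]>>C[C@@H:5]1[CH2:7][N:3](c2ccccc2)[O:4][C@@H:9]1[N+](=O)[O-]`, how high is the barrier, how long are the two new bonds at the transition state, and where on the path does that transition state stand?

The forecaster reasoned that the nitro group on C9 would withdraw electron density strongly and make the alkene a good acceptor. As drawn, from left to right, this step is a 1,3-dipolar cycloaddition of a nitrone to an alkene. Partner A is `[CH2:7]=[N+:3]([O-:4])c1ccccc1`, which bears N3, O4 and C7, and partner B is `C/[CH:5]=[CH:9]\[N+](=O)[O-]`, which bears C5 and C9.

The drawing settles which bonds change. C7 must bond to C5, and O4 must bond to C9. These two new bonds close a ring of five atoms: C5, C7, N3, O4 and C9. C7-N3 drops to a single bond, and C5-C9 drops to a single bond. In the nitrone N3 carries a formal positive charge and O4 a formal negative charge, and in the product both are neutral. The phenyl group stays on N3, the methyl group on C5 and the nitro group on C9.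

The forecaster pictured the nitrone's filled orbital donating into the alkene's empty one as the main interaction. It expected the empty orbital to be largest on C5 and, mistakenly, the filled orbital to be largest on C7, though in a nitrone that orbital is largest on the oxygen. The forecaster concluded that C7-C5 would lead and be the more advanced bond at the transition state. O4-C9 should lag and be the longer of the two. The forecaster assumed that the methyl substitution would slow the step somewhat. The forecaster judged that an exothermic step and a polarized dipole would make the transition state early. Both new bonds should still be long there.

Now the calculation, beginning with the energy of the whole step. The level is ωB97X-D/def2-TZVP//B3LYP-D3(BJ)/def2-SVP in the gas phase, the energies are given in electronic energy and a barrier is counted from the separated molecules, unless something else is named. For the step as a whole the calculation finds a -38.8 kcal/mol reaction energy between the separate, relaxed molecules of the two sides, in electronic energy at ωB97X-D/def2-TZVP//B3LYP-D3(BJ)/def2-SVP in the gas phase.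

The height of the pass is the next question. One set of structures, the saddle point and the minima on both sides as optimised at B3LYP-D3(BJ)/def2-SVP, gives a barrier in electronic energy above the separated molecules in the gas phase of 3.2 kcal/mol at M06-2X/6-31G(d), 3.5 kcal/mol at ωB97X-D/def2-SVP and 9.0 kcal/mol at ωB97X-D/def2-TZVP. The blind forecast of 13.5 kcal/mol for the barrier in electronic energy above the separated molecules at ωB97X-D/def2-TZVP//B3LYP-D3(BJ)/def2-SVP in the gas phase proved 4.5 kcal/mol too high.

What does the climb consist of at the saddle point? Each partner pays for its change of shape: the electronic distortion energy of partner B at B3LYP-D3(BJ)/def2-SVP in the gas phase, 10.3 kcal/mol, is smaller than that of partner A, 11.6 kcal/mol. Opposite these costs stands an electronic interaction energy of -21.3 kcal/mol between the two distorted partners at the transition state at B3LYP-D3(BJ)/def2-SVP in the gas phase.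

Next comes the geometry of the same saddle point, bond by bond, starting from the carbon-carbon bond. The optimised structure has C7-C5 at 2.05 Å at the transition state. The forecast of 2.18 Å for C7-C5 proved 0.13 Å too long, which counts as a hit. The other new bond shows O4-C9 at 2.23 Å. The forecast of 2.48 Å for O4-C9 proved 0.25 Å too long. The finished ring gives the scale for these two figures, with C7-C5 at 1.54 Å at the product end of the path and O4-C9 at 1.39 Å.

A second measure of the saddle point is needed: by bond order is meant the Wiberg bond order in the IAO basis, by charge the IAO charge, at B3LYP-D3(BJ)/def2-SVP. Among the old bonds of the reacting atoms, the saddle point has a C7-N3 bond order of 1.29 at the transition state, a C5-C9 bond order of 1.42 and an N3-O4 bond order of 1.27. For the new bonds it has a C7-C5 bond order of 0.47 and an O4-C9 bond order of 0.27. On the scale from the reactants to the product, C7-C5 stands at 47% of its change in bond order, and O4-C9 stands at 25% of its change in bond order. On average the two forming bonds stand at 36% of their change in bond order. The blind forecast that the transition state would be early holds: the saddle point is early.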